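`C[N:8]([C:7]#N)[C:1](=O)[OH:2]`

Making O2-C7 and breaking N8-C7 and C1-O2 is what the step `C[N:8]([C:7]#N)[C:1](=O)[OH:2]>>C[N:8]=[C:1]=O.N#[C:7][OH:2]` asks for: how far apart do its barriers lie in two kinds of calculation, where does this step stand among its class, and what is to be allowed for on a next step of that class?

A class means here the same pattern of bonds that form, break or change their order, between the same elements; its members are steps of two public data sets, computed anew.

The answer starts from the structures. The reactant is one neutral molecule, a carbamic acid whose nitrogen carries three groups. N8 bears a methyl group, the cyano group through its carbon C7, and the acid carbon C1. C1 bears N8, a carbonyl oxygen and the hydroxyl oxygen O2. O2 carries the one hydrogen of the molecule that is not on the methyl group. As drawn, no atom has a formal charge. In the reactant the reacting atoms stand as an open chain: O2 on C1, C1 on N8, N8 on C7. O2-C7 is the link that closes it, and at the saddle point the reacting atoms form a ring of four atoms: C1, O2, C7 and N8. The hydroxyl group passes from C1 to C7, and O2 keeps its hydrogen from start to end. The methyl group, the carbonyl oxygen and the triple bond of the cyano group are drawn unchanged. The step splits one molecule into two. N8-C1 rises to a double bond, which gives methyl isocyanate, where C1 now bears two double bonds and N8 bears the methyl group besides. The new O2-C7 bond gives cyanic acid, where C7 bears the hydroxyl group and its triple-bonded nitrogen.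

Electronic energies in the gas phase, barriers from the minimum at the reactant end of the path; both levels on geometries from B3LYP-D3(BJ)/def2-SVP.

70.6 kcal/mol at B3LYP/def2-SVP, 70.5 kcal/mol at B3LYP-D3(BJ)/def2-SVP: this step's barrier moves by -0.1 kcal/mol between the two.

Among the 143 steps of its class computed alike the median move is -0.3 kcal/mol; between -1.0 kcal/mol and +0.3 kcal/mol lie eight of ten: this step lies inside that span.

A small median move, -0.3 kcal/mol: what counts on a next step of this class computed alike is the allowance, 0.7 kcal/mol around the barrier at B3LYP/def2-SVP with the median added: it held in eight of ten or more of these steps.

For this step too the sum came within the allowance: 70.3 kcal/mol, 0.2 kcal/mol from its barrier at B3LYP-D3(BJ)/def2-SVP; without the median added the miss is 0.1 kcal/mol; this step is one of the 143 steps counted.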